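`O[CH:3]=[CH2:1].[CH-:2]=[N+:5]=[CH2:7]`

I start with what is drawn. The dipole `[CH-:2]=[N+:5]=[CH2:7]` has carbon at both ends, C2 with the formal negative charge and C7 as a methylene end, with N5 between them. The alkene partner is C3 joined to C1. In the hydroxy member it is `O[CH:3]=[CH2:1]`, in the amino member `N[CH:3]=[CH2:1]`. The varied group stands on C3 itself, an atom that takes a new bond. C1 carries only hydrogens.

Two bonds form: C3-C2 and C7-C1. The reacting atoms form a ring of five atoms, and the hydroxy product is `OC1C=NCC1`.

Now the guess from the structures alone. The forecaster reasoned that the dipole is a nucleophilic partner and would be slowed by a donor group on the alkene. The forecaster judged the amino group to be the stronger donor of the two. It reasoned that the hydroxy group might bind the dipole more tightly in the starting complex, and it thought this the weaker effect. The forecaster expected the hydroxy member to have the lower barrier.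

I fix the convention: unless something else is named, an energy here is an electronic energy at ωB97M-V/def2-TZVP on geometries from B3LYP-D3(BJ)/def2-SVP in the gas phase, and a barrier is counted from the complex of the two partners. On which member comes out below: the blind forecast that the hydroxy member would have the lower barrier does not hold: the barrier in electronic energy above the complex of the two partners at ωB97M-V/def2-TZVP//B3LYP-D3(BJ)/def2-SVP in the gas phase for the amino member, 16.3 kcal/mol, is lower than that for the hydroxy member, 17.6 kcal/mol. Set side by side, the barrier in electronic energy above the complex of the two partners at ωB97M-V/def2-TZVP//B3LYP-D3(BJ)/def2-SVP in the gas phase of the hydroxy member lies 1.3 kcal/mol above that of the amino member. The blind forecast of 2.0 kcal/mol for the gap by which the hydroxy member would lie below the other, both barriers taken in electronic energy above the complex of the two partners at ωB97M-V/def2-TZVP//B3LYP-D3(BJ)/def2-SVP in the gas phase, came out 3.3 kcal/mol too large.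

Next I go to the saddle points. The group stands on C3. I ask about C3-C2 at once. In the optimised structures C3-C2 at the transition state of the amino member, 2.58 Å, is longer than that bond at the transition state of the hydroxy member, 2.49 Å. Then the other end, away from the group: C7-C1 at the transition state of the hydroxy member, 2.32 Å, is longer than that bond at the transition state of the amino member, 2.28 Å.

Within each member I check the pair of distances. For the hydroxy case, C3-C2 at the transition state of the hydroxy member, 2.49 Å, is longer than C7-C1, 2.32 Å. For the amino case, C7-C1 at the transition state of the amino member, 2.28 Å, is shorter than C3-C2, 2.58 Å.

How far have the bonds come? One definition: bond orders are Wiberg bond orders in the IAO basis, at B3LYP-D3(BJ)/def2-SVP. By that count the mean share of their change in bond order that the two forming bonds have made at the transition state of the amino member, 27%, and that at the transition state of the hydroxy member, 27%, are about the same. As for the place on the path, the transition state is early in both members. How evenly do the two bonds change? Here the synchronicity at the transition state of the amino member, 0.83, is smaller than that at the transition state of the hydroxy member, 0.91.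

Where does the step end? At the product side the reaction energy in electronic energy between the minima at the two ends of the path at ωB97M-V/def2-TZVP//B3LYP-D3(BJ)/def2-SVP in the gas phase for the amino member, -65.1 kcal/mol, and that for the hydroxy member, -64.1 kcal/mol, are about the same.

I commit to one last check. Which distance at the transition state goes with the barrier?

In this pair the lower barrier in electronic energy above the complex of the two partners at ωB97M-V/def2-TZVP//B3LYP-D3(BJ)/def2-SVP in the gas phase goes with the longer C3-C2 distance at the transition state.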